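Question: in the step drawn below, which bonds change, how far has each come at the transition state, how high is the barrier and where does the step end?

The step is `C[C@@:2]1(c2cccc(F)c2)[CH:8]=[CH:3][O:6]1>>C/[C:2](c1cccc(F)c1)=[CH:8]/[CH:3]=[O:6]`. On the left, the ring carbon C2 carries a methyl group and a meta-fluorophenyl group, and it is also bonded to O6 and C8. C8 and C3 each carry one hydrogen and share the double bond of the ring, while O6 links C3 back to C2. The drawn ring has four members.

The step drawn here, read from left to right, is a four-electron ring opening of a 2H-oxete.

Setting the product against the reactant, O6-C2 breaks, and it is the one bond lost. O6-C3 rises to a double bond, C8-C2 rises to a double bond and C3-C8 drops to a single bond. The methyl group and the fluorophenyl group stay on C2, which is now one end of a carbon-carbon double bond, and C3 ends as the carbon of an aldehyde group.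

How far has O6-C2 stretched at the saddle point? How far have the other three bonds moved by then? Does charge build up across the breaking bond? Where does the transition state lie between reactant and product, and in how many stages does the path run?

The optimised ring has O6-C2 at 1.49 Å at the reactant end of the path, and the saddle point has O6-C2 at 2.08 Å at the transition state. To read how far each bond has moved, note that bond orders are Wiberg bond orders in the IAO basis and charges are IAO charges. The breaking bond shows an O6-C2 bond order of 0.41 at the transition state, and O6-C2 stands at 59% of its change in bond order. For the three bonds that change order, the calculation has an O6-C3 bond order of 1.37, a C8-C2 bond order of 1.15 and a C3-C8 bond order of 1.53.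

On the oxygen end of the breaking bond, the path runs from O6 with a charge of -0.38 e at the reactant end of the path to O6 with a charge of -0.46 e at the transition state. On the carbon end, it runs from C2 with a charge of 0.25 e at the reactant end of the path to C2 with a charge of 0.25 e at the transition state.

This is a central transition state. The path has a single stage.

How high does that saddle point stand above the reactant? Energies are given in electronic energy at B3LYP-D3(BJ)/def2-SVP in the gas phase, unless something else is named, and a barrier is counted from the reactant at its lowest located minimum. On the geometries optimised at B3LYP-D3(BJ)/def2-SVP, the saddle point's and those of the minima on both sides, the barrier in electronic energy above the reactant at its lowest located minimum in the gas phase comes to 21.9 kcal/mol at B3LYP-D3(BJ)/def2-SVP, 20.8 kcal/mol at B3LYP-D3(BJ)/6-31G(d), 29.3 kcal/mol at M06-2X/6-311+G(d,p) and 26.5 kcal/mol at ωB97M-V/def2-TZVP.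

What does a continuum medium do to this climb? Going from the gas phase to the SMD (solvation model based on density) continuum model of acetonitrile at B3LYP-D3(BJ)/def2-SVP, in electronic energy, lowers the barrier, counted from the reactant at its lowest located minimum, by 1.8 kcal/mol. Going from the gas phase to the SMD (solvation model based on density) continuum model of toluene at B3LYP-D3(BJ)/def2-SVP, in electronic energy, moves the barrier, counted from the reactant at its lowest located minimum, by 0.9 kcal/mol, which counts as about the same.

Where does the step end? In the calculation, the open-chain product lies at a reaction energy of -28.3 kcal/mol in electronic energy between the separate, relaxed molecules of the two sides at B3LYP-D3(BJ)/def2-SVP in the gas phase.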